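`O=[N+:2]([C:6]1([C:9](=[O:5])[O-:8])CC(c2ccco2)(c2ccco2)C1)[O-:7]`

C6 is a carbon of a four-membered ring, and it bears two groups: a nitro group through N2 and a carboxylate group through C9. The ring carbon across from C6 carries two furyl groups, and the two carbons between them are plain methylene groups. In the nitro group N2 has a formal positive charge and O7 a formal negative one, while O8 holds the formal negative charge of the carboxylate. The whole step is drawn as `O=[N+:2]([C:6]1([C:9](=[O:5])[O-:8])CC(c2ccco2)(c2ccco2)C1)[O-:7]>>[O:5]=[C:9]=[O:8].[O-][N+:2](=[C:6]1CC(c2ccco2)(c2ccco2)C1)[O-:7]`. The step drawn here, read from left to right, is a loss of carbon dioxide from a nitroacetate anion. The right-hand side holds carbon dioxide, made up of C9 with O5 and O8, and an anion that keeps the ring, the furyl groups and the nitrogen with both of its oxygens. In the drawing C9-C6 breaks, C6-N2 rises to a double bond, the double bond from N2 to the unlabelled nitro oxygen drops to a single bond and O8-C9 rises to a double bond.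

From the structures one would expect the electron pair of C9-C6 to stay on C6 and pass into the nitro group. The forecaster reasoned that the charge should spread onto that group at every point along the path, and that this should ease the loss of carbon dioxide. The forecaster argued that making C6 planar within a four-membered ring should cost energy, which should raise the barrier and reduce the driving force. The forecaster judged the furyl groups too remote to count for much. The forecaster reasoned that the surrounding continuum should favour the localized charge of the reactant over the spread charge of the product, and that this should cancel part of the driving force. The forecaster concluded that the barrier should come from the balance of these effects and that the electronic reaction energy should be negative.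

How high does the path climb? Here the level is ωB97M-V/def2-TZVP//B3LYP-D3(BJ)/ma-def2-SVP (with p functions on hydrogen) in a conductor-like polarizable continuum model of water, energies are told in electronic energy and a barrier is measured from the reactant at its lowest located minimum, save where something else is named; the geometries were optimised in that medium too. The saddle point of this step stands at a 20.4 kcal/mol barrier above the reactant at its lowest located minimum, in electronic energy at ωB97M-V/def2-TZVP//B3LYP-D3(BJ)/ma-def2-SVP (with p functions on hydrogen) in a conductor-like polarizable continuum model of water. The blind forecast of 18.0 kcal/mol for the barrier in electronic energy above the reactant at its lowest located minimum at ωB97M-V/def2-TZVP//B3LYP-D3(BJ)/ma-def2-SVP (with p functions on hydrogen) in a conductor-like polarizable continuum model of water was 2.4 kcal/mol too low.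

That is one number among several for the same saddle point. The next rung of the ladder of energies brings an 18.5 kcal/mol barrier above the reactant at its lowest located minimum, in electronic energy with zero-point energy at ωB97M-V/def2-TZVP//B3LYP-D3(BJ)/ma-def2-SVP (with p functions on hydrogen) in a conductor-like polarizable continuum model of water. The rung above it brings an 18.7 kcal/mol barrier above the reactant at its lowest located minimum, in enthalpy at ωB97M-V/def2-TZVP//B3LYP-D3(BJ)/ma-def2-SVP (with p functions on hydrogen) in a conductor-like polarizable continuum model of water. Then comes an 18.7 kcal/mol barrier above the reactant at its lowest located minimum, in free energy (harmonic, 1 atm) at ωB97M-V/def2-TZVP//B3LYP-D3(BJ)/ma-def2-SVP (with p functions on hydrogen) in a conductor-like polarizable continuum model of water. Changing the standard state leaves an 18.7 kcal/mol barrier above the reactant at its lowest located minimum, in free energy (harmonic, 1 M) at ωB97M-V/def2-TZVP//B3LYP-D3(BJ)/ma-def2-SVP (with p functions on hydrogen) in a conductor-like polarizable continuum model of water. The treatment of low modes after Grimme gives each vibration an entropy between that of a harmonic oscillator and that of a free rotor, closer to the rotor the softer the vibration, while zero-point energy and enthalpy stay harmonic. With this treatment the step has an 18.3 kcal/mol barrier above the reactant at its lowest located minimum, in free energy (low modes after Grimme, 1 atm) at ωB97M-V/def2-TZVP//B3LYP-D3(BJ)/ma-def2-SVP (with p functions on hydrogen) in a conductor-like polarizable continuum model of water. The other standard state gives an 18.3 kcal/mol barrier above the reactant at its lowest located minimum, in free energy (low modes after Grimme, 1 M) at ωB97M-V/def2-TZVP//B3LYP-D3(BJ)/ma-def2-SVP (with p functions on hydrogen) in a conductor-like polarizable continuum model of water.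

What remains is where the step leads. The path has a reaction energy of 11.9 kcal/mol between the minima at the two ends of the path, in electronic energy at B3LYP-D3(BJ)/ma-def2-SVP (with p functions on hydrogen) in a conductor-like polarizable continuum model of water. The better-resolved energies give a reaction energy of 14.3 kcal/mol between the minima at the two ends of the path, in electronic energy at ωB97M-V/def2-TZVP//B3LYP-D3(BJ)/ma-def2-SVP (with p functions on hydrogen) in a conductor-like polarizable continuum model of water. The step also has a reaction energy of 17.0 kcal/mol between the separate, relaxed molecules of the two sides, in electronic energy at ωB97M-V/def2-TZVP//B3LYP-D3(BJ)/ma-def2-SVP (with p functions on hydrogen) in a conductor-like polarizable continuum model of water. The blind forecast of -8.0 kcal/mol for the reaction energy in electronic energy between the separate, relaxed molecules of the two sides at ωB97M-V/def2-TZVP//B3LYP-D3(BJ)/ma-def2-SVP (with p functions on hydrogen) in a conductor-like polarizable continuum model of water was 25.0 kcal/mol too low.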